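Question: what is the barrier of this step, and how does the number change with the kind of energy and the level of theory quoted?

The step as drawn is `O=C(C(F)(F)F)/[CH:5]=[S+:9]/[O-:1].C[C:6]#[C:2]Br>>C[C:6]1=[C:2](Br)[C@@H:5](C(=O)C(F)(F)F)[S:9][O:1]1`. On the left, C5 carries one hydrogen and a carbonyl group that bears a trifluoromethyl group, and C5 is double-bonded to S9. S9 bears the formal positive charge and is bonded to O1, which bears the formal negative charge. In the alkyne, C6 carries a methyl group and C2 carries a bromine atom. On the right, C5, S9, O1, C6 and C2 make up a five-membered ring. Two bonds form, C5-C2 and O1-C6. C5-S9 drops to a single bond, and C2-C6 is drawn triple on the left and double on the right.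

As drawn, from left to right, this step is a 1,3-dipolar cycloaddition of a sulfine (a thiocarbonyl oxide) to an alkyne. This sulfine has two forms, and this step starts from the one with the larger group on carbon across from the oxygen; its barrier and reaction energy count from that form alone.

How high is the saddle point between these two ends? How does that height move from one kind of energy to the next? What do other levels give on the same structures? And where does the step end?

The setting, unless another is named: electronic energy, ωB97M-V/def2-TZVP//B3LYP-D3(BJ)/def2-SVP, the gas phase, with a barrier measured from the separated molecules. The calculation gives a barrier that comes to 22.2 kcal/mol in electronic energy above the separated molecules at ωB97M-V/def2-TZVP//B3LYP-D3(BJ)/def2-SVP in the gas phase. Zero-point energy comes in next, with a barrier that comes to 23.1 kcal/mol in electronic energy with zero-point energy above the separated molecules at ωB97M-V/def2-TZVP//B3LYP-D3(BJ)/def2-SVP in the gas phase. Enthalpy is the next kind, with a barrier that comes to 22.6 kcal/mol in enthalpy above the separated molecules at ωB97M-V/def2-TZVP//B3LYP-D3(BJ)/def2-SVP in the gas phase.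

The next quantity is the one that enters a rate constant, the gap between the transition state and its starting molecules once thermal motion at a set temperature and pressure is counted in. For this step the free energy of activation comes out as a barrier that comes to 35.9 kcal/mol in free energy (harmonic, 1 atm) above the separated molecules at ωB97M-V/def2-TZVP//B3LYP-D3(BJ)/def2-SVP in the gas phase. The treatment of the low modes is the next choice, and it gives a barrier that comes to 36.3 kcal/mol in free energy (low modes after Grimme, 1 atm) above the separated molecules at ωB97M-V/def2-TZVP//B3LYP-D3(BJ)/def2-SVP in the gas phase. The standard state comes last, and the harmonic treatment then gives a barrier that comes to 34.0 kcal/mol in free energy (harmonic, 1 M) above the separated molecules at ωB97M-V/def2-TZVP//B3LYP-D3(BJ)/def2-SVP in the gas phase. On that same state, the other treatment of the low modes gives a barrier that comes to 34.4 kcal/mol in free energy (low modes after Grimme, 1 M) above the separated molecules at ωB97M-V/def2-TZVP//B3LYP-D3(BJ)/def2-SVP in the gas phase.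

Now the level of theory. Level after level on the same structures (the saddle point and the minima on both sides, from B3LYP-D3(BJ)/def2-SVP), the barrier in electronic energy above the separated molecules in the gas phase reads 11.6 kcal/mol at B3LYP-D3(BJ)/def2-SVP, 10.7 kcal/mol at B3LYP-D3(BJ)/6-31G(d), 22.9 kcal/mol at M06-2X/def2-TZVP, 18.8 kcal/mol at ωB97X-D/def2-SVP and 22.2 kcal/mol at ωB97M-V/def2-TZVP. Taken against the geometry's own level, the shifts run as follows for each of the others. First, from B3LYP-D3(BJ)/def2-SVP to B3LYP-D3(BJ)/6-31G(d)//B3LYP-D3(BJ)/def2-SVP the barrier, counted from the separated molecules, moves by 0.9 kcal/mol: the two values count as about the same; both barriers are in electronic energy in the gas phase. Next, from B3LYP-D3(BJ)/def2-SVP to M06-2X/def2-TZVP//B3LYP-D3(BJ)/def2-SVP the barrier, counted from the separated molecules, rises by 11.3 kcal/mol; both barriers are in electronic energy in the gas phase. Then, from B3LYP-D3(BJ)/def2-SVP to ωB97X-D/def2-SVP//B3LYP-D3(BJ)/def2-SVP the barrier, counted from the separated molecules, rises by 7.2 kcal/mol; both barriers are in electronic energy in the gas phase.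

Where does the step lead? The step has a reaction energy of -58.5 kcal/mol in electronic energy between the minima at the two ends of the path at B3LYP-D3(BJ)/def2-SVP in the gas phase. The step shows a reaction energy of -52.5 kcal/mol in electronic energy between the minima at the two ends of the path at ωB97M-V/def2-TZVP//B3LYP-D3(BJ)/def2-SVP in the gas phase.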